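The reacting atoms sit in a carboxylic acid and an amino alcohol, as drawn in `C[C:3](O)=[O:7].O[CH2:5][CH2:8][NH2:1]>>C[C:3](O)([OH:7])[CH2:5]O.[NH:1]=[CH2:8]`. The class of this step gathers steps that start from two molecules, drawn from a public data set and recomputed alike, in each of which, as here, a carbon-carbon bond forms, a hydrogen-oxygen bond forms, a carbon-carbon bond breaks, a hydrogen-nitrogen bond breaks, a carbon-nitrogen single bond becomes a double bond and a carbon-oxygen double bond becomes a single bond. Of a structure only the changing bonds, and which of them have an atom in common, decide on membership; 10 non-hydrogen atoms is the largest member's size. In acetic acid, C3 carries a methyl group and a hydroxyl group and is doubly bonded to O7. The amino alcohol is a chain of two carbons with a heteroatom at each end: C5 carries a hydroxyl group and two hydrogens, C8 carries two hydrogens and the amino nitrogen N1, and N1 carries H1 and one other hydrogen. Neither molecule bears a formal charge. The chain is cut at its centre, where C5-C8 breaks, and C5-C3 forms as the new carbon-carbon bond between the two molecules. H1 starts on N1 of one molecule and ends on O7 of the other: N1-H1 breaks and H1-O7 forms. C3-O7 drops to a single bond, and C8-N1 rises to a double bond. At the saddle point the reacting atoms C3, O7, H1, N1, C8 and C5 form a ring of six atoms. In one product C3 now bears two hydroxyl groups and the hydroxymethyl carbon C5; the other product is methanimine, a methylene end C8 doubly bonded to N1. Counted from the separated molecules: electronic energies, gas phase, geometries from B3LYP-D3(BJ)/def2-SVP throughout. From M06-2X/def2-TZVP to ωB97M-V/def2-TZVP this step's barrier goes from 79.6 kcal/mol to 80.5 kcal/mol: by +0.9 kcal/mol. Eight of ten of the 98 steps of its class computed alike show a move between +0.6 kcal/mol and +2.7 kcal/mol, with a median of +1.6 kcal/mol: this step lies inside that span. The barrier at ωB97M-V/def2-TZVP of a next step computed alike is estimated by its barrier at M06-2X/def2-TZVP with the class's median added, give or take 1.1 kcal/mol: it held in eight of ten or more of these steps. With nothing added this step's barriers at M06-2X/def2-TZVP and at ωB97M-V/def2-TZVP lie 0.9 kcal/mol apart; the class's median added gives a sum of 81.2 kcal/mol, 0.7 kcal/mol away: within the allowance. The 98 steps counted include this step.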